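The question is which bonds change in the step `C=C[C:7](C(=O)OC)=[N+:2]=[N-:6].C[C:8]#[C:4]Br>>C=C[C@@:7]1(C(=O)OC)[N:2]=[N:6][C:8](C)=[C:4]1Br`, and what barrier that step has.

In `C=C[C:7](=[N+:2]=[N-:6])C(=O)OC` the reacting carbon C7 carries a vinyl group and a methyl ester group. It is joined by a double bond to N2, which is joined in turn to the terminal N6; N2 bears the formal positive charge and N6 the formal negative charge. In `C[C:8]#[C:4]Br` the reacting atoms are the two carbons of the triple bond C4-C8: C8 carries a methyl group and C4 carries a bromine atom. The step drawn here, read from left to right, is a 1,3-dipolar cycloaddition of a diazo compound to an alkyne.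

Two bonds form, and both join the two molecules. C7 bonds to C4, the carbon with the bromine atom, in the new bond C7-C4. N6 bonds to C8, the carbon with the methyl group, in the new bond N6-C8. C7-N2 drops to a single bond, and C4-C8 drops from a triple to a double bond. In the transition state the ester carbonyl group is s-trans to the reacting double bond C7-N2, and at this saddle point the reacting atoms form a ring of five atoms.

The product `C=C[C@@:7]1(C(=O)OC)[N:2]=[N:6][C:8](C)=[C:4]1Br` holds a new five-membered ring. C7 now bears the vinyl group, the ester group, N2 and C4, four different groups on a carbon drawn as a stereocentre. N2 and N6 carry no formal charge and are joined by a double bond within the ring. C8 keeps its methyl group and C4 its bromine atom, and these two carbons are joined by the ring's second double bond.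

Both barriers are electronic energies in the gas phase, counted from the separated molecules, on geometries from B3LYP-D3(BJ)/def2-SVP. The barrier of this step: 23.6 kcal/mol at M06-2X/def2-TZVP; 20.8 kcal/mol at ωB97M-V/def2-TZVP; the move, -2.8 kcal/mol. For that change the class's median is -1.9 kcal/mol over 226 steps computed alike; eight of ten lie between -2.4 kcal/mol and -1.4 kcal/mol; this step lies under the lower end of that span. In eight of ten or more of these steps the class's median, added to the barrier at M06-2X/def2-TZVP, gave the barrier at ωB97M-V/def2-TZVP to within 0.5 kcal/mol: on a next step of the class computed alike allow for that much. For this step the sum is 21.7 kcal/mol and the barrier at ωB97M-V/def2-TZVP 20.8 kcal/mol: 0.9 kcal/mol apart, outside the allowance.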